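`C[C:10]1=[CH:6]CCCC1=O.FC(F)(F)[C:2](=[O:8])[O:4][OH:3]`

I start with the ring. C10 carries a methyl group and sits next to the ketone carbon. C6 carries one hydrogen and is joined to a methylene of the ring. C10 and C6 share the double bond. The ring holds six carbons. Now the other partner. C2 carries the trifluoromethyl group and the doubly bound O8. C2 is also bound to O4, O4 to O3, and O3 to H3. The step as drawn: `C[C:10]1=[CH:6]CCCC1=O.FC(F)(F)[C:2](=[O:8])[O:4][OH:3]>>C[C@@:10]12C(=O)CCC[C@@H:6]1[O:3]2.FC(F)(F)[C:2]([OH:8])=[O:4]`. The step drawn here, read from left to right, is an epoxidation of an alkene by a peracid (the Prilezhaev reaction). I read off the changes. C10-O3 and C6-O3 form. H3-O8 forms. O3-H3 and O3-O4 break.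

Now what one would expect from these groups. The forecaster reasoned that the ketone should make the alkene a less willing nucleophile. It thought the methyl group on C10 would partly compensate. The forecaster argued that the trifluoromethyl group would make the peracid a strong oxidant and lower the barrier. The forecaster reasoned from these effects to a figure for the barrier. It expected the bonds to the alkene carbons to begin forming while the proton still sat on O3. The forecaster concluded that C6-O3 should change earlier than O3-H3. The forecaster judged that the transition state should be early, since the carbon-oxygen distances should still be long. It pictured the proton moving on in a continuous descent with no second minimum, so the path should run in one stage.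

Now I walk the path. Unless something else is named, an energy here is an electronic energy at B3LYP-D3(BJ)/def2-SVP in the gas phase and a barrier is counted from the complex of the two partners. The bond orders are of Wiberg's kind, in the IAO basis. I fix on O3 and its neighbours: 26% of the way along the stretch of the path in which the bonds change, the electronic energy at B3LYP-D3(BJ)/def2-SVP in the gas phase lies 14.2 kcal/mol above the complex of the two partners; C10-O3 measures 2.19 Å (bond order 0.20), C6-O3 measures 2.16 Å (0.23), H3-O8 measures 1.74 Å (0.10), O3-H3 measures 0.99 Å (0.76), O3-O4 measures 1.77 Å (0.59).

Where does the transition state lie? The transition state is reached at 30% of the stretch of the path in which the bonds change. The blind forecast that the transition state would be early holds: early or late is judged here by the bond orders: on average the several forming and breaking bonds have come 23% of their way at the transition state (early under 40%, late over 60%), which makes it early; the place on the way, in per cent of the stretch, is a second measure.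

How high is the climb to it? The calculation gives a barrier of 23.1 kcal/mol at ωB97M-V/def2-TZVP//B3LYP-D3(BJ)/def2-SVP in the gas phase, in electronic energy, above the complex of the two partners. I set beside it a barrier of 14.4 kcal/mol at B3LYP-D3(BJ)/def2-SVP in the gas phase, in electronic energy, above the complex of the two partners. The blind forecast of 15.5 kcal/mol for the barrier in electronic energy above the complex of the two partners at B3LYP-D3(BJ)/def2-SVP in the gas phase came out 1.1 kcal/mol too high, which counts as a hit.

Do the bonds change together or one after the other? The blind forecast that the path would run in one stage holds: along the path the bonds change in one stage. On the two bonds at O3, the forecast that C6-O3 would change before O3-H3 along the path holds: along the path O3-H3 lags behind C6-O3. I pin down both bonds: C6-O3 reaches half of its change at 47% of the stretch of the path in which the bonds change, and O3-H3 reaches half of its change at 89% of that stretch. Along the path H3-O8 and O3-H3 change together.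

Now I look at H3, O3 and O8: 75% of the way along the stretch of the path in which the bonds change, the electronic energy at B3LYP-D3(BJ)/def2-SVP in the gas phase lies 5.4 kcal/mol below the complex of the two partners; C10-O3 measures 1.72 Å (bond order 0.64), C6-O3 measures 1.65 Å (0.75), H3-O8 measures 1.59 Å (0.23), O3-H3 measures 1.09 Å (0.61), O3-O4 measures 2.24 Å (0.07). At 75% of that stretch the path is not yet at its end: the energy there lies 51.4 kcal/mol above the minimum at the product end of the path. The computed balance of the step is a reaction energy of -56.8 kcal/mol at B3LYP-D3(BJ)/def2-SVP in the gas phase, in electronic energy, between the minima at the two ends of the path.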